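`C[C@:8]1(C2CCC2)[CH2:7][O:3][C:1]1=O`

The bonds to track are C8-C7, O3-C1, C8-C1 and C7-O3, in this step: `C[C@:8]1(C2CCC2)[CH2:7][O:3][C:1]1=O>>C[C:8](C1CCC1)=[C:1]=O.[CH2:7]=[O:3]`. The step drawn here, read from left to right, is a [2+2] cycloreversion of a beta-lactone to a ketene and a carbonyl compound.

The reactant `C[C@:8]1(C2CCC2)[CH2:7][O:3][C:1]1=O` is built on a four-membered ring, and going round it the atoms are C1, O3, C7 and C8. C1 is the carbonyl carbon: it carries the exocyclic oxygen, which has no label, and its two ring neighbours are O3 and C8. The ring is a cyclic ester, with O3 as its ester oxygen. C7 is a methylene carbon, bonded to O3 and C8. C8 is a quaternary carbon drawn with a defined configuration: besides C7 and C1 it carries a methyl group and a cyclobutyl group. The cyclobutyl group is a further four-membered ring, joined to C8 by a single bond, and none of its own bonds takes part in the change as drawn.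

Two bonds break, C8-C7 and O3-C1, and they share no atom. C8-C7 joins the quaternary carbon to the methylene carbon; O3-C1 joins the ester oxygen to the carbonyl carbon. The remaining two ring bonds, C8-C1 and C7-O3, each rise to a double bond.

One product is `C[C:8](=[C:1]=O)C1CCC1`, a ketene: C8 now has three neighbours, the methyl group, the cyclobutyl group and C1, with a double bond to C1 and no configuration marked, and C1 bears double bonds to C8 and to its oxygen. The other is `[CH2:7]=[O:3]`, formaldehyde, in which C7 is a methylene end with a double bond to O3.

B3LYP-D3(BJ)/def2-SVP for energies, geometries and harmonic frequencies alike, an ideal gas at 298.15 K and 1 atm; in this class one molecule passes through the saddle point, and barriers count from the reactant at its lowest located minimum. Added here are the changes in zero-point energy and thermal enthalpy and the entropy term, which is minus the temperature times the change in entropy. In electronic energy 60.9 kcal/mol, in free energy 56.9 kcal/mol: this reaction's correction comes to -4.0 kcal/mol. The entropy term alone comes to -1.2 kcal/mol: a single molecule keeps its translation and nearly all its rotation on the way to the saddle point. Over 166 counted reactions of the class: a median of -3.4 kcal/mol, -4.2 kcal/mol to -2.7 kcal/mol for four in five; here it lies inside that range. What to try on a further reaction of the class: take off 3.4 kcal/mol, allow a margin of 0.8 kcal/mol; at least four cases in five stayed inside that. Here: 60.9 kcal/mol less 3.4 kcal/mol leaves 57.5 kcal/mol, against 56.9 kcal/mol computed: 0.6 kcal/mol apart, inside the margin.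

How often such an estimate holds was counted on some computed cases of the class; for further cases it may hold less often.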